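Bonds to make and break in `c1ccc(O[C:4]2=[CH:5][CH2:6][N:8]=[N:9][CH2:2]2)cc1>>c1ccc(O[C:4]([CH:5]=[CH2:6])=[CH2:2])cc1.[N:9]#[N:8]`: C2-N9 and C6-N8 break, each a carbon-nitrogen single bond, and the rest of the work is bond order between atoms already joined.

The step drawn here, read from left to right, is a retro-Diels-Alder loss of dinitrogen from a 3,6-dihydropyridazine to a diene.

The reactant is a six-membered ring of C2, C4, C5, C6, N8 and N9, drawn with a carbon-carbon double bond at C4-C5 and a nitrogen-nitrogen double bond at N8-N9. C2 and C6 are the two methylene carbons, C2 joined to N9 and C6 joined to N8. C4 bears the phenoxy group through its oxygen and has no hydrogen; C5 bears one hydrogen. N8 and N9 leave as dinitrogen, where N8-N9 is drawn as a triple bond. C4-C5 drops to a single bond. C2-C4 rises to a double bond, and C5-C6 rises to a double bond. The four carbons end up as an open chain in the order C2, C4, C5, C6, with methylene ends at C2 and C6.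

The structures are the gas-phase ones throughout, and a solvent model is laid on them in single-point calculations; each barrier stands above the reactant at its lowest located minimum; the barriers told here are electronic energies, all at B3LYP-D3(BJ)/def2-SVP. For this step a barrier of 11.7 kcal/mol in a conductor-like polarizable continuum model of acetonitrile stands beside one of 12.4 kcal/mol in the SMD (solvation model based on density) continuum model of acetonitrile, a shift of +0.7 kcal/mol with the change of model. With 345 steps of this class counted, a median shift of +0.7 kcal/mol is found, and a span of +0.5 kcal/mol to +0.9 kcal/mol for eight of ten; this step belongs to those counted and lies within that span. Should a further step of the class come up, add 0.7 kcal/mol to its barrier in the conductor-like model of acetonitrile to estimate the one in the SMD model of acetonitrile, the margin being 0.2 kcal/mol, the span's greatest distance from the median; the margin is as wide as the shift scatters in the class and says nothing of a model's accuracy. For the step at hand, 11.7 kcal/mol plus 0.7 kcal/mol gives 12.4 kcal/mol, the very value computed in the SMD model of acetonitrile, to the tenth; the barrier in the conductor-like model of acetonitrile, left as it is, lies 0.7 kcal/mol from the value computed in the SMD model of acetonitrile.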